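`C[C:2](=[O:6])[N:9](C)[Si:3](C)(C)C>>C/[C:2]([O:6][Si:3](C)(C)C)=[N:9]\C`

`C[N:9]([CH:2]=[O:6])[Si:3](C)(C)C>>C/[N:9]=[CH:2]/[O:6][Si:3](C)(C)C`

The two reactions drawn here belong to one class: read from left to right, each is a 1,3-shift of a silyl group from nitrogen to oxygen.

The methyl member and the hydrogen member share one reacting framework: an amide whose nitrogen N9 carries a methyl group and a trimethylsilyl group, the silicon of which is Si3, while C2 is double-bonded to O6. In both, Si3-O6 forms and Si3-N9 breaks. C2-O6 drops to a single bond, and N9-C2 rises to a double bond. The one group that differs stands on C2: a methyl group in the methyl member, a hydrogen atom in the hydrogen member. C2 makes and breaks no bond to silicon, and it lies between N9 and O6, the two atoms that lose and gain Si3; the varied group is attached directly to it. The reactant of the methyl member is an acetamide, that of the hydrogen member a formamide. Each product is a silyl imidate, with the trimethylsilyl group on O6 and the methyl group on N9.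

The two barriers have one kind of zero: the reactant at its lowest located minimum; a gap is called only where it is larger than 1.0 kcal/mol; the barriers are told in electronic energy, all of them at B3LYP-D3(BJ)/def2-SVP; no structure is optimised anew in the solvent model: the geometries are the gas-phase ones.

The methyl member's barrier stands at 17.7 kcal/mol and the hydrogen member's at 21.4 kcal/mol in the gas phase: the methyl member has the lower one, by 3.7 kcal/mol.

In a conductor-like polarizable continuum model of toluene, the methyl member has a barrier of 18.2 kcal/mol and the hydrogen member one of 22.0 kcal/mol; the methyl member's is the lower by 3.8 kcal/mol.

Set against the gas phase, the conductor-like model of toluene moves the methyl member's barrier by +0.5 kcal/mol and the hydrogen member's by +0.6 kcal/mol; the gap, the hydrogen member's barrier less the methyl member's, goes from +3.7 kcal/mol to +3.8 kcal/mol: a move of 0.1 kcal/mol.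

For the 244 pairs counted in this class, which 171 reactions make up, the median size of a barrier's move is 0.4 kcal/mol, that of a gap's move 0.1 kcal/mol; 0.3 kcal/mol or less holds for eight of ten gaps; among the 162 pairs with a called gap in the gas phase the order is the same in the conductor-like model of toluene for 155, the other way round for none and too close to call for 7; this pair is among those counted.

Where a further pair of the class comes in, what the gap is in the gas phase serves as the estimate in the conductor-like model of toluene, and 0.3 kcal/mol is what eight of ten keep within; a single barrier is another matter: its median move, 0.4 kcal/mol, is at least twice the gap's, 0.1 kcal/mol; the 0.3 kcal/mol comes from the spread of the gaps' moves and holds nothing of the error of the continuum model.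

Worked on this pair: a move of 0.1 kcal/mol, within the 0.3 kcal/mol that eight of ten keep; the methyl member has the lower barrier in the gas phase and in the conductor-like model of toluene alike: the order holds.

How often such an estimate holds was counted on some computed cases of the class; for further cases it may hold less often.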